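`N#CC[N:8]=[N+:1]=[N-:7].C[C:6]#[C:4]C=O`

Two bonds have to be made, N8-C4 and N7-C6, and the drawn scheme breaks none: C4-C6, N1-N7 and N1-N8 stay in place as bonds of the new ring, each at a reduced order. The whole change is written `N#CC[N:8]=[N+:1]=[N-:7].C[C:6]#[C:4]C=O>>C[c:6]1[n:7][n:1][n:8](CC#N)[c:4]1C=O`.

The nitrogen partner is the azide `N#CC[N:8]=[N+:1]=[N-:7]`. Its three nitrogen atoms form an unbranched chain. N8 carries the substituent, N1 stands in the middle with the formal positive charge, and N7 stands at the open end with the formal negative charge. The substituent on N8 is a cyanomethyl group: a methylene carbon bonded directly to N8 and, on its other side, to the cyano group. The cyano group therefore lies one carbon away from the reacting nitrogen.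

The carbon partner is the alkyne `C[C:6]#[C:4]C=O`. A formyl group sits directly on C4, and a methyl group sits directly on C6. Neither alkyne carbon bears a hydrogen atom.

The product is the triazole `C[c:6]1[n:7][n:1][n:8](CC#N)[c:4]1C=O`. Its ring has five members: three nitrogen atoms in an unbroken row and two carbon atoms. Going round the ring, the sequence is N8, N1, N7, C6, C4, and back to N8. Every substituent stays on the atom that carried it in the starting materials. The cyanomethyl group remains on N8, the formyl group on C4, and the methyl group on C6. The cyanomethyl and formyl groups thus stand on neighbouring ring atoms, while N1 and N7 carry no substituent. The cyano group and the carbon-oxygen double bond of the formyl group appear unchanged in the product.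

This reaction's class has a card, which rests on 56 reactions of our own computing; each is, as drawn, a 1,3-dipolar cycloaddition of an azide to an alkyne, and has a path that joins its two ends; all of them pair an azide with an internal alkyne or ethyne.

The level is ωB97M-V/def2-TZVP//B3LYP-D3(BJ)/def2-SVP in the gas phase, the energies are electronic, and a barrier counts from the separated molecules.

On the card the middle eight tenths of the barriers run from 15.1 kcal/mol to 21.6 kcal/mol, around a median of 20.0 kcal/mol.

How far such an estimate carries, the members show: left out in turn and given the median of the others, they are missed by 2.0 kcal/mol on the mean; for 75% of them the estimate lies within two kcal/mol.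

Made without this reaction, the estimate is 20.0 kcal/mol.

Its calculated barrier is 15.3 kcal/mol.

Among the card's barriers this one lies inside the span that holds eight of ten.

At 4.7 kcal/mol too high, the estimate's miss is larger than the card's mean error of 2.0 kcal/mol.

At the saddle point, N8-C4: between 2.15 Å and 2.30 Å in eight of ten of the card's reactions, 2.23 Å by the card's estimate, 2.16 Å in the calculation; N7-C6: between 2.12 Å and 2.25 Å in eight of ten of the card's reactions, 2.16 Å by the card's estimate, 2.22 Å in the calculation.

As judged by how far its bonds have changed, the saddle point is early.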